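`CO[CH:3]=[C:9]=O.CC(C)[CH:2]=[C:1]=O`

Which bonds have to be made and broken among C1, C2, C3 and C9 in `CO[CH:3]=[C:9]=O.CC(C)[CH:2]=[C:1]=O>>CO[C@@H:3]1[C:9](=O)[C@H:2](C(C)C)[C:1]1=O`, and how high is the barrier?

As drawn, from left to right, this step is a [2+2] cycloaddition of two ketenes to a cyclobutane-1,3-dione.

Good question, and we can take it from the drawing one atom at a time. Two bonds form, C3-C1 and C9-C2, and each joins a carbon of one ketene to a carbon of the other. No bond breaks outright. C3-C9 drops to a single bond. C2-C1 drops to a single bond as well.

Now the molecules. One ketene, `CO[CH:3]=[C:9]=O`, carries a methoxy group and a hydrogen on C3, and C9 is its carbonyl carbon. The other ketene, `CC(C)[CH:2]=[C:1]=O`, carries an isopropyl group and a hydrogen on C2, and C1 is its carbonyl carbon. Each new bond links the substituted end of one ketene to the carbonyl carbon of the other. The product, `CO[C@H:3]1[C:1](=O)[C@@H:2](C(C)C)[C:9]1=O`, has a four-membered ring of carbons running C3, C9, C2, C1. In that ring, the ketone carbons C9 and C1 stand opposite each other. C3 and C2, the two stereocentres of the drawn product, occupy the remaining opposite corners.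

Every structure stays as optimised in the gas phase; a solvent model changes the energy alone; the level is B3LYP-D3(BJ)/def2-SVP throughout, and the kind of energy is electronic; barriers are heights above the separated molecules. This step's barrier is 9.3 kcal/mol in the gas phase and 8.1 kcal/mol in a conductor-like polarizable continuum model of acetonitrile: a change of -1.2 kcal/mol. Looking at all 45 counted steps of this class, the median of the shifts is -4.7 kcal/mol, and -6.5 kcal/mol to -3.3 kcal/mol is the span of eight in ten; this step is not one of the counted; it lies above that span. With a further step of the class in view, to get the barrier in the conductor-like model of acetonitrile, take 4.7 kcal/mol off the one in the gas phase, the margin being 1.8 kcal/mol (so far does the span reach from its median); what the margin covers is the shift's spread among the counted steps, not a model's error. Worked through for this step, 9.3 kcal/mol less 4.7 kcal/mol equals 4.6 kcal/mol; the calculation in the conductor-like model of acetonitrile gives 8.1 kcal/mol, and that leaves 3.5 kcal/mol, outside the margin; had nothing been taken off, only 1.2 kcal/mol would lie between the two: this step is served better without the rule.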